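`C[N+:8](C)([O-:4])[CH2:9]/[CH:6]=[CH:5]/C1CC1>>C[N:8](C)[O:4][C@@H:5](C1CC1)[CH:6]=[CH2:9]`

`CCC/[CH:5]=[CH:6]/[CH2:9][N+:8](C)(C)[O-:4]>>CCC[C@H:5]([CH:6]=[CH2:9])[O:4][N:8](C)C`

The two reactions shown share their class: either one, taken from left to right as drawn, is a [2,3]-Meisenheimer rearrangement of an allylic amine oxide.

The cyclopropyl member and the propyl member share the same five labelled atoms at the site of change: O4, N8, C9, C6 and C5. On the left-hand side of each stands an amine oxide. N8 carries a positive charge, two methyl groups, O4 with its negative charge, and the methylene carbon C9. C9 is joined to C6, and C6 is joined to C5 by a double bond. On the right-hand side of each stands a neutral molecule in which O4 links N8 to C5, and C5 bears a vinyl group made up of C6 and C9. The right-hand side has a C5-O4 bond that the left-hand side lacks, and the C9-N8 bond is lost. C6-C9 rises to a double bond, and C5-C6 drops to a single bond. The formal charges on N8 and O4 are gone. The one group that is changed is a cyclopropyl ring in the cyclopropyl member and a straight propyl chain in the propyl member. On both sides it sits directly on C5, an atom whose bonds change: on the left-hand side at the end of the double bond, on the right-hand side on the carbon that holds O4.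

Right-hand side less left-hand side, taken between the reactant and the product, each at its lowest located minimum: that is either member's reaction energy; lower means further towards the negative; at 1.0 kcal/mol or less apart, two reaction energies are too close to call; the four reaction energies are electronic energies, computed for the gas phase; the structures of reactants and products were optimised once, at B3LYP-D3(BJ)/def2-SVP, and both levels use them.

At B3LYP/def2-SVP, -15.5 kcal/mol is computed as the reaction energy of the cyclopropyl member, -18.4 kcal/mol as that of the propyl member: the propyl member is lower in reaction energy by 2.9 kcal/mol.

Taken at B3LYP-D3(BJ)/def2-SVP, the reaction energy is -14.2 kcal/mol in the cyclopropyl member's case and -15.4 kcal/mol in the propyl member's, so that the propyl member lies 1.2 kcal/mol lower.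

Subtracting the cyclopropyl member's reaction energy from the propyl member's gives the energy of a formal exchange: the propyl member's reaction forwards, the cyclopropyl member's backwards.

The shifts from B3LYP/def2-SVP to B3LYP-D3(BJ)/def2-SVP are +1.3 kcal/mol (the cyclopropyl member) and +3.0 kcal/mol (the propyl member); with its sign, the difference is -2.9 kcal/mol before and -1.2 kcal/mol after the change, 1.7 kcal/mol apart.

For 128 counted pairs from 81 reactions of the class, the median sizes are 2.2 kcal/mol for the shift of a reaction energy and 0.6 kcal/mol for the change of a difference; in eight pairs out of ten the change stays at 1.2 kcal/mol or less; a lower member can be named at B3LYP/def2-SVP in 86 pairs: at B3LYP-D3(BJ)/def2-SVP the same member is lower in 72, the other in none, and the call is too close in 14; the pairs counted for the class include this pair.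

For one more pair from the class, the difference at B3LYP/def2-SVP serves as the estimate at B3LYP-D3(BJ)/def2-SVP, to within 1.2 kcal/mol eight times out of ten; in 72 of the 86 ranked pairs the lower member stays the same; one reaction energy alone shifts by 2.2 kcal/mol in the median, at least double the 0.6 kcal/mol of a difference; the accuracy of either level is not what these counts test.

Carried over unchanged, this pair's difference would be off by 1.7 kcal/mol, outside the 1.2 kcal/mol allowed; at B3LYP/def2-SVP as at B3LYP-D3(BJ)/def2-SVP, the lower reaction energy belongs to the propyl member.

How often such an estimate holds was counted on some computed cases of the class; for further cases it may hold less often.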